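`CC[O:8][C@:3]1(C[Si](C)(C)C)[N:6]=[N:7]1`

Before any energy, what does the drawing itself fix? C3 carries the ethoxy group through O8 and a trimethylsilylmethyl group, and it is bonded to both N6 and N7, which are joined to each other in a three-membered ring. The step as drawn is `CC[O:8][C@:3]1(C[Si](C)(C)C)[N:6]=[N:7]1>>CC[O:8][C:3]C[Si](C)(C)C.[N:6]#[N:7]`. Both C3-N6 and C3-N7 break, and N6 and N7 leave as dinitrogen. C3 keeps O8 and the methylene carbon as its neighbours. As drawn, from left to right, this step is a loss of dinitrogen from a diazirine to a carbene.

What has to be known before this step can carry a number? Two things: which structures an energy refers to, and which level it comes from. The saddle point and the minima on both sides were optimised at B3LYP-D3(BJ)/def2-SVP in gas phase, and every other level here is a single point on those geometries. What follows is electronic energy at B3LYP-D3(BJ)/def2-SVP in the gas phase wherever nothing else is named, with each barrier counted from the reactant at its lowest located minimum. How much does the barrier depend on the level, and in which direction? How high is it at each level?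

Ask for the changes before the values. The audit begins with the two levels that bear the same functional name as the geometry's own. For the first of them, in electronic energy in the gas phase, the change from B3LYP-D3(BJ)/def2-SVP to B3LYP/6-31G(d)//B3LYP-D3(BJ)/def2-SVP lowers the barrier, counted from the reactant at its lowest located minimum, by 2.2 kcal/mol (this shift includes the effect of dropping the dispersion correction). For the second, in electronic energy in the gas phase, the change from B3LYP-D3(BJ)/def2-SVP to B3LYP-D3(BJ)/def2-TZVP//B3LYP-D3(BJ)/def2-SVP lowers the barrier, counted from the reactant at its lowest located minimum, by 4.0 kcal/mol. Then come the two levels with a different functional name. Here, in electronic energy in the gas phase, the change from B3LYP-D3(BJ)/def2-SVP to PBE0-D3(BJ)/def2-SVP//B3LYP-D3(BJ)/def2-SVP raises the barrier, counted from the reactant at its lowest located minimum, by 5.6 kcal/mol. And for the last, in electronic energy in the gas phase, the change from B3LYP-D3(BJ)/def2-SVP to ωB97M-V/def2-TZVP//B3LYP-D3(BJ)/def2-SVP raises the barrier, counted from the reactant at its lowest located minimum, by 2.0 kcal/mol.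

With the changes in hand, what are the values themselves? On the geometries optimised at B3LYP-D3(BJ)/def2-SVP, the saddle point's and those of the minima on both sides, the barrier in electronic energy above the reactant at its lowest located minimum in the gas phase comes to 27.1 kcal/mol at B3LYP-D3(BJ)/def2-SVP, 24.9 kcal/mol at B3LYP/6-31G(d), 23.1 kcal/mol at B3LYP-D3(BJ)/def2-TZVP, 32.7 kcal/mol at PBE0-D3(BJ)/def2-SVP and 29.1 kcal/mol at ωB97M-V/def2-TZVP.

The barrier is one question, and the balance between the two sides is another. Does the sign of that balance stay the same at each level? The calculation arrives at a reaction energy in electronic energy between the separate, relaxed molecules of the two sides at B3LYP-D3(BJ)/def2-SVP in the gas phase that comes to 0.8 kcal/mol. Next come a reaction energy in electronic energy between the separate, relaxed molecules of the two sides at B3LYP/6-31G(d)//B3LYP-D3(BJ)/def2-SVP in the gas phase that comes to -3.2 kcal/mol and a reaction energy in electronic energy between the separate, relaxed molecules of the two sides at B3LYP-D3(BJ)/def2-TZVP//B3LYP-D3(BJ)/def2-SVP in the gas phase that comes to -7.5 kcal/mol. The audit closes with a reaction energy in electronic energy between the separate, relaxed molecules of the two sides at PBE0-D3(BJ)/def2-SVP//B3LYP-D3(BJ)/def2-SVP in the gas phase that comes to 9.2 kcal/mol and a reaction energy in electronic energy between the separate, relaxed molecules of the two sides at ωB97M-V/def2-TZVP//B3LYP-D3(BJ)/def2-SVP in the gas phase that comes to -5.5 kcal/mol.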